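Start with what the forecaster could see, and what it could not. It had the two drawn molecules, the bonds that change, the method and the medium; it had no energy, no length, no bond order. You are in the same position for the next few minutes.

What is on the page? Partner A is `C[NH:3][CH:7]=O`, which bears N3 and C7, and partner B is `N/[CH:1]=[N:2]\O`, which bears C1 and N2. In partner A, N3 carries a methyl group and a hydrogen, and C7 is a formyl carbon. In partner B, C1 carries an amino group and N2 a hydroxyl group. In the product `C[NH:3][N:2](O)[CH:1](N)[CH:7]=O` C7 is joined to C1 and N3 to N2. The bond C7-C1 forms, N3-N2 forms, and N3-C7 breaks. The reacting atoms C7, N3, N2 and C1 make a ring of four atoms at the transition state.

How did the forecaster get from there to a barrier? The forecaster reasoned that all the changes would have to happen within one square arrangement. It thought that cutting the amide bond would cost the stabilisation from the nitrogen lone pair, and that orbital overlap at the formyl carbon would be poor. The forecaster judged that the lone pair on N2 would give only a weak push. It thought that the amino group should make C1 a poorer partner for carbon-carbon bond formation. The forecaster also expected the step to cost energy overall, and it concluded that the barrier should be very high.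

And the look of the transition state? The forecaster reasoned that a costly step with a strong bond to break should have a late, product-like saddle point. It expected the new carbon-carbon contact to be fairly short already. It expected the nitrogen-nitrogen contact to be shorter still, since it thought such bonds are inherently shorter.

Now to the optimised saddle point, beginning with geometry. For the new carbon-carbon bond you find C7-C1 at 1.64 Å at the transition state, on its way to C7-C1 at 1.53 Å at the product end of the path. The blind forecast of 2.05 Å for C7-C1 at the transition state is 0.41 Å longer than the calculated value. What about the two nitrogens? There the structure has N3-N2 at 2.00 Å, against N3-N2 at 1.46 Å at the product end of the path. On this second distance, the blind forecast of 1.90 Å for N3-N2 at the transition state is 0.10 Å shorter than the calculated value and counts as a hit. But the guess that the nitrogen-nitrogen contact would be shorter than the carbon-carbon one does not hold. The amide bond itself stands with N3-C7 at 1.58 Å, coming from N3-C7 at 1.35 Å at the reactant end of the path.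

How high is the climb? A convention is needed here: energies are given in electronic energy at ωB97M-V/def2-TZVP//B3LYP-D3(BJ)/def2-SVP in the gas phase, unless something else is named, and a barrier is counted from the separated molecules. Splitting the cost between the partners, the electronic distortion energy of partner A at B3LYP-D3(BJ)/def2-SVP in the gas phase, 51.9 kcal/mol, is larger than that of partner B, 39.6 kcal/mol. Set against that is an electronic interaction energy of -11.1 kcal/mol between the two distorted partners at the transition state at B3LYP-D3(BJ)/def2-SVP in the gas phase. Across the three methods, with the geometry kept, the barrier in electronic energy above the separated molecules in the gas phase, always with the saddle point and the minima on both sides as optimised at B3LYP-D3(BJ)/def2-SVP, comes to 80.3 kcal/mol at B3LYP-D3(BJ)/def2-SVP, 89.1 kcal/mol at M06-2X/def2-TZVP and 87.1 kcal/mol at ωB97M-V/def2-TZVP. As for the height, the blind forecast of 58.0 kcal/mol for the barrier in electronic energy above the separated molecules at ωB97M-V/def2-TZVP//B3LYP-D3(BJ)/def2-SVP in the gas phase lies 29.1 kcal/mol under the calculated value.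

How far have the bonds come? A word on definitions: charges are IAO charges and bond orders are Wiberg bond orders in the IAO basis, at B3LYP-D3(BJ)/def2-SVP. Bond by bond, C7-C1 has covered 82% of the way to its product bond order at the transition state, and N3-N2 has covered 50% of the way to its product bond order. For the amide bond, N3-C7 has covered 41% of the way to its product bond order. Over all of them, the three forming and breaking bonds have made 57% of their change in bond order on average. That brings you to the position of the saddle point on the path: the blind forecast that the transition state would be late does not hold: this is a central transition state.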